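`C=C[C:5]#[N+:2][O-:1].O=C1C=CC(=O)[CH:8]=[C:6]1Cl`

Five atoms carry every change of bonding in this step: O1, N2 and C5 of one molecule, C6 and C8 of the other. At the saddle point these reacting atoms form a ring of five. The whole step reads `C=C[C:5]#[N+:2][O-:1].O=C1C=CC(=O)[CH:8]=[C:6]1Cl>>C=C[C:5]1=[N:2][O:1][C@:6]2(Cl)C(=O)C=CC(=O)[C@H:8]12`.

The first molecule, `C=C[C:5]#[N+:2][O-:1]`, is a chain. O1 bears the formal negative charge, N2 the positive one, and C5 is joined to N2 by a triple bond and carries a vinyl group. The second molecule, `O=C1C=CC(=O)[CH:8]=[C:6]1Cl`, is a six-membered ring with two carbonyl groups and two carbon-carbon double bonds. One of these double bonds joins C8, which bears a hydrogen, to C6, which bears the chlorine. The ends of the chain's C5-N2-O1 unit meet this double bond. C5-C8 forms, and O1-C6 forms. C5-N2 drops to a double bond, and C8-C6 drops to a single bond. The product `C=C[C:5]1=[N:2][O:1][C@:6]2(Cl)C(=O)C=CC(=O)[C@H:8]12` holds a new five-membered ring fused to the old six-membered one, with C6 and C8 as the shared atoms; both formal charges are gone, and the vinyl group stays on C5.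

All structures, the saddle point and the minima on both sides of it, were optimised at B3LYP-D3(BJ)/def2-SVP; each further level is a single point on those geometries. How high is the barrier, and how does the number depend on the level that is named with it? The convention comes before any number: what follows is electronic energy at B3LYP-D3(BJ)/def2-SVP in the gas phase wherever nothing else is named, with each barrier counted from the separated molecules.

The shifts are taken level by level, beginning with the one closest in name to the level of the geometries. According to the single points, in electronic energy in the gas phase, the change from B3LYP-D3(BJ)/def2-SVP to B3LYP/6-31G(d)//B3LYP-D3(BJ)/def2-SVP raises the barrier, counted from the separated molecules, by 7.7 kcal/mol. For the next level, in electronic energy in the gas phase, the change from B3LYP-D3(BJ)/def2-SVP to M06-2X/6-311+G(d,p)//B3LYP-D3(BJ)/def2-SVP raises the barrier, counted from the separated molecules, by 5.5 kcal/mol. For the remaining level, in electronic energy in the gas phase, the change from B3LYP-D3(BJ)/def2-SVP to ωB97X-D/6-311+G(d,p)//B3LYP-D3(BJ)/def2-SVP raises the barrier, counted from the separated molecules, by 5.6 kcal/mol.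

What are the barriers themselves? In the same order of levels, on the geometries optimised at B3LYP-D3(BJ)/def2-SVP, the saddle point's and those of the minima on both sides, the barrier in electronic energy above the separated molecules in the gas phase comes to 4.9 kcal/mol at B3LYP-D3(BJ)/def2-SVP, 12.5 kcal/mol at B3LYP/6-31G(d), 10.4 kcal/mol at M06-2X/6-311+G(d,p) and 10.4 kcal/mol at ωB97X-D/6-311+G(d,p).

What does the step release at each level? The calculation gives a -36.5 kcal/mol reaction energy in electronic energy between the separate, relaxed molecules of the two sides at B3LYP-D3(BJ)/def2-SVP in the gas phase. Next stands a -31.1 kcal/mol reaction energy in electronic energy between the separate, relaxed molecules of the two sides at B3LYP/6-31G(d)//B3LYP-D3(BJ)/def2-SVP in the gas phase. Then comes a -42.6 kcal/mol reaction energy in electronic energy between the separate, relaxed molecules of the two sides at M06-2X/6-311+G(d,p)//B3LYP-D3(BJ)/def2-SVP in the gas phase. The series closes with a -40.6 kcal/mol reaction energy in electronic energy between the separate, relaxed molecules of the two sides at ωB97X-D/6-311+G(d,p)//B3LYP-D3(BJ)/def2-SVP in the gas phase.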